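`C[C:1]#[N+:6][CH2-:7].C1CC[C:3](=[O:2])C1`

Two new bonds have to be made, C1-C3 and C7-O2, in `C[C:1]#[N+:6][CH2-:7].C1CC[C:3](=[O:2])C1>>C[C:1]1=[N:6][CH2:7][O:2][C:3]12CCCC2`. C3-O2 drops to a single bond, and C1-N6 drops from a triple to a double bond. C1 carries the methyl group on both sides of the arrow, and C3 is the carbonyl carbon of the five-membered ketone ring. C7 is the methylene end, drawn with a formal negative charge beside the formally positive N6. The product carries no formal charges. It holds two five-membered rings that share one carbon atom.

The step drawn here, read from left to right, is a 1,3-dipolar cycloaddition of a nitrile ylide to a carbonyl group.

How high is the saddle point between the two reactants and this ring system? And what does "the barrier" mean for that one saddle point: which kind of energy stands behind the figure, and where does the count begin?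

One convention comes first: the level is ωB97M-V/def2-TZVP//B3LYP-D3(BJ)/def2-SVP in the gas phase and the energies are given in electronic energy, unless something else is named; a barrier is counted from the separated molecules. On that footing the calculation finds a 5.6 kcal/mol barrier in electronic energy above the separated molecules at ωB97M-V/def2-TZVP//B3LYP-D3(BJ)/def2-SVP in the gas phase. This is the bare electronic figure, and the other kinds of energy can now be taken in turn.

Zero-point energy is the vibrational energy that a molecule retains even in its lowest vibrational state. With that term included, the saddle point carries a 7.3 kcal/mol barrier in electronic energy with zero-point energy above the separated molecules at ωB97M-V/def2-TZVP//B3LYP-D3(BJ)/def2-SVP in the gas phase. Next comes a 6.6 kcal/mol barrier in enthalpy above the separated molecules at ωB97M-V/def2-TZVP//B3LYP-D3(BJ)/def2-SVP in the gas phase. The following kind of energy brings a 19.4 kcal/mol barrier in free energy (harmonic, 1 atm) above the separated molecules at ωB97M-V/def2-TZVP//B3LYP-D3(BJ)/def2-SVP in the gas phase. The treatment of the low modes is a further choice, and with it the computed value is a 19.9 kcal/mol barrier in free energy (low modes after Grimme, 1 atm) above the separated molecules at ωB97M-V/def2-TZVP//B3LYP-D3(BJ)/def2-SVP in the gas phase. The standard state remains as the final choice among the kinds of energy. Two figures belong to it: a 17.5 kcal/mol barrier in free energy (harmonic, 1 M) above the separated molecules at ωB97M-V/def2-TZVP//B3LYP-D3(BJ)/def2-SVP in the gas phase and an 18.0 kcal/mol barrier in free energy (low modes after Grimme, 1 M) above the separated molecules at ωB97M-V/def2-TZVP//B3LYP-D3(BJ)/def2-SVP in the gas phase.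

Each of these figures begins its count at the separated molecules. The two reactants also form a complex at the reactant end of the path, and that minimum is a starting point of its own. With the zero moved there, the calculation arrives at an 11.5 kcal/mol barrier in electronic energy above the complex of the two partners at ωB97M-V/def2-TZVP//B3LYP-D3(BJ)/def2-SVP in the gas phase. For the final free energy of the series, the corresponding figure is a 13.9 kcal/mol barrier in free energy (low modes after Grimme, 1 M) above the complex of the two partners at ωB97M-V/def2-TZVP//B3LYP-D3(BJ)/def2-SVP in the gas phase. How far apart do the two zeros lie? Counted from the complex of the two partners the barrier in electronic energy at B3LYP-D3(BJ)/def2-SVP in the gas phase is 7.4 kcal/mol higher than counted from the separated molecules. Keep basis-set superposition in mind: with a double-zeta basis, partners that sit close use each other's basis functions, so the complex and the saddle point both come out a few kcal/mol too low relative to the separated molecules.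

At the far end of the path stands the spiro product, with its new C1-C3 and C7-O2 bonds in place.

The step has a reaction energy in electronic energy between the minima at the two ends of the path at ωB97M-V/def2-TZVP//B3LYP-D3(BJ)/def2-SVP in the gas phase that comes to -52.5 kcal/mol.

The path also has a reaction energy in electronic energy between the minima at the two ends of the path at B3LYP-D3(BJ)/def2-SVP in the gas phase that comes to -44.6 kcal/mol.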